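What sits around the reacting atoms? The step as drawn is `CO[B:3](OC)[CH2:1][C:5](C1CCC1)=[O:2]>>CO[B:3](OC)[O:2][C:5](C1CCC1)=[CH2:1]`. On the left, B3 carries two methoxy groups and the methylene carbon C1. C1 is joined to the carbonyl carbon C5, and C5 bears O2 and a cyclobutyl group. On the right, B3 is bound to O2 and keeps both methoxy groups, while C5 carries the cyclobutyl group and a double bond to C1. Reading across the arrow, the B3-O2 bond forms and the B3-C1 bond breaks, while C1-C5 rises to a double bond and C5-O2 drops to a single bond.

As drawn, from left to right, this step is a 1,3-shift of boron from carbon to oxygen in an alpha-boryl ketone.

What should this shift cost, and what should it pay? The forecaster pictured boron passing from C1 to O2 through a tight cyclic arrangement. It expected the two methoxy groups to donate into the empty boron orbital and to slow the approach of the carbonyl oxygen. It reasoned that the cyclic geometry should raise the barrier. It thought that overlap between the empty boron orbital and the oxygen lone pair should hold the barrier in check. The forecaster judged the cyclobutyl group to be largely a spectator. For the overall energy, the forecaster reasoned that a much stronger boron-oxygen bond should outweigh the exchange of a carbon-oxygen double bond for a weaker carbon-carbon double bond. It concluded that the step should run downhill.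

Before an energy can answer any of this, one has to know what kind of energy it is and where its count starts. Energies are given in electronic energy at ωB97M-V/def2-TZVP//B3LYP-D3(BJ)/def2-SVP in the gas phase, unless something else is named, and a barrier is counted from the reactant at its lowest located minimum.

How high, then, is the saddle point? The calculation finds a barrier in electronic energy above the reactant at its lowest located minimum at ωB97M-V/def2-TZVP//B3LYP-D3(BJ)/def2-SVP in the gas phase that comes to 26.9 kcal/mol. The blind forecast of 22.0 kcal/mol for the barrier in electronic energy above the reactant at its lowest located minimum at ωB97M-V/def2-TZVP//B3LYP-D3(BJ)/def2-SVP in the gas phase came out 4.9 kcal/mol too low.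

What about another zero? The minimum at the reactant end of the path is a starting point of its own. Counted from there, the climb is a barrier in electronic energy above the minimum at the reactant end of the path at ωB97M-V/def2-TZVP//B3LYP-D3(BJ)/def2-SVP in the gas phase that comes to 26.9 kcal/mol.

And what do other levels say on the same structures? On the geometries optimised at B3LYP-D3(BJ)/def2-SVP, the saddle point's and those of the minima on both sides, the barrier in electronic energy above the reactant at its lowest located minimum in the gas phase comes to 29.1 kcal/mol at B3LYP-D3(BJ)/def2-SVP, 30.4 kcal/mol at B3LYP-D3(BJ)/def2-TZVP, 26.1 kcal/mol at PBE0-D3(BJ)/def2-SVP, 29.4 kcal/mol at ωB97X-D/def2-TZVP and 26.9 kcal/mol at ωB97M-V/def2-TZVP. Each of these can be set against the level of the geometries. Staying with the functional, in electronic energy in the gas phase, the change from B3LYP-D3(BJ)/def2-SVP to B3LYP-D3(BJ)/def2-TZVP//B3LYP-D3(BJ)/def2-SVP raises the barrier, counted from the reactant at its lowest located minimum, by 1.3 kcal/mol. Staying with the basis, in electronic energy in the gas phase, the change from B3LYP-D3(BJ)/def2-SVP to PBE0-D3(BJ)/def2-SVP//B3LYP-D3(BJ)/def2-SVP lowers the barrier, counted from the reactant at its lowest located minimum, by 3.0 kcal/mol. Changing both, in electronic energy in the gas phase, the change from B3LYP-D3(BJ)/def2-SVP to ωB97X-D/def2-TZVP//B3LYP-D3(BJ)/def2-SVP moves the barrier, counted from the reactant at its lowest located minimum, by 0.3 kcal/mol, which counts as about the same.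

Where does the step lead? The path ends with a reaction energy of -10.1 kcal/mol in electronic energy between the minima at the two ends of the path at ωB97M-V/def2-TZVP//B3LYP-D3(BJ)/def2-SVP in the gas phase. The geometry's own level yields a reaction energy of -9.9 kcal/mol in electronic energy between the minima at the two ends of the path at B3LYP-D3(BJ)/def2-SVP in the gas phase. The two sides give a reaction energy of -9.8 kcal/mol in electronic energy between the separate, relaxed molecules of the two sides at ωB97M-V/def2-TZVP//B3LYP-D3(BJ)/def2-SVP in the gas phase. The blind forecast of -17.0 kcal/mol for the reaction energy in electronic energy between the separate, relaxed molecules of the two sides at ωB97M-V/def2-TZVP//B3LYP-D3(BJ)/def2-SVP in the gas phase came out 7.2 kcal/mol too low.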